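Take the reactant, `c1(-c2cnc(C)c([c:8]2)N(C[CH:9]=[CH2:5])C(=O)OC2CCCCC2)cnc2nc(NC(=O)C)sc2c1`, and look at what surrounds C8, the radical carbon of the pyridine ring. On one side, a ring carbon carries a fused heteroaryl group. On the other side, a ring carbon carries a nitrogen, and a methyl group stands on the next ring carbon along. That nitrogen bears a cyclohexyl carbamate group and an allyl group, whose alkene carbons are C9, the internal one, and C5. The product is `c1(C)ncc([c:8]2c1N(C[C@@H:9]2[CH2:5])C(OC1CCCCC1)=O)-c1cc2sc(nc2nc1)NC(C)=O`, with the unpaired electron drawn on C5. Which bonds change? C9-C8 forms, and C5-C9 becomes a single bond. As drawn, the step is an attack of an aryl radical on an allyl group that makes a five-membered ring.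

What should you expect from the structures? The forecaster reasoned that an aryl radical would be very reactive, with its unpaired electron in an orbital of much s character. It reasoned that a strong new bond, gained for an alkene pi bond, should release much energy. The transition state should then be early, with a long forming bond. The main cost would be twisting the carbamate nitrogen out of the ring plane, so that the allyl arm could bring C9 over the radical orbital. The forecaster thought a weak contact between the radical and the alkene or carbonyl group might raise the barrier. From this the forecaster inferred one figure for the barrier and one distance for C9-C8 at the saddle.

How long is the forming bond? The computed structure shows C9-C8 measuring 2.29 Å in the transition structure. The forecast of 2.32 Å for C9-C8 came out 0.03 Å too long. The alkene bond shows a C5-C9 distance of 1.33 Å at the start of the path and C5-C9 at 1.35 Å in the transition structure. The product has C9-C8 measuring 1.52 Å in the path's last minimum and C5-C9 at 1.48 Å in the path's last minimum.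

Now, how high does the barrier lie? Barriers start from the minimum at the start of the path, in gas-phase electronic energy. The neural network potential OrbMol v2 provided both energies and geometries. For this ring closure the computation returns a barrier that comes to 2.2 kcal/mol. The blind guess of 6.0 kcal/mol for the barrier came out 3.8 kcal/mol too high. And the energy balance of the step? The calculation returns a -32.7 kcal/mol reaction energy between the two end minima. A single starting conformer lies behind the barrier. The potential imitates ωB97M-V with def2-TZVPD.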